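Study notes on one step: `COc1c(cccc1)/C=N/N(C[CH:4]=[CH2:2])c1c(=O)n(c2ccccc2n1)CC=C.C1CCC(CC1)[C:1]#[N+:3][O-:9]>>C1CCC(CC1)[C:1]1=[N:3][O:9][C@@H:4]([CH2:2]1)CN(/N=C/c1c(OC)cccc1)c1c(=O)n(CC=C)c2c(cccc2)n1`.

The forecaster judged the terminal alkene to be essentially unactivated, because a methylene group would leave the nitrogen substituent only a mild inductive pull. The forecaster saw the drawings, the bonds that change, the method and what was asked, and no number.

Reading the drawing first. The substrate carries two allyl groups. The one holding C4 and C2 sits on the nitrogen that bears the hydrazone, and the other one, on the ring nitrogen, stays untouched in the product. C1, N3 and O9 make up the nitrile oxide, and C1 carries the cyclohexyl ring. C2-C1 and C4-O9 form, and in the product C1, N3, O9, C4 and C2 make up the new ring.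

Now the reasoning on the barrier. The forecaster assumed that the cyclohexyl group would neither strongly activate the dipole nor hinder it much. The forecaster reasoned that the barrier should resemble that of a simple alkyl nitrile oxide adding to a monosubstituted alkene. It argued that dispersion contact between the large substrate and the incoming cyclohexyl group should lower the barrier. It also expected the method to offset part of that gain by tending to give somewhat higher barriers.

The two distances came next. The forecaster expected the carbon-carbon bond at the unhindered terminal carbon to run ahead, so C2-C1 should be the shorter of the two forming distances at the transition state. The forecaster reasoned that C4-O9 would be the longer one, because oxygen should be the less advanced partner and the substituent on C4 should hold that bond back.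

As drawn, the step is a cycloaddition of a nitrile oxide to a terminal alkene.

The energies and structures come from OrbMol v2, which is a neural network potential. The potential was built to copy ωB97M-V/def2-TZVPD. Energies and geometries both carry a correction from a small network trained on related steps at the potential's target DFT level.

Numbers mean gas-phase electronic energy, counted from the separate molecules.

The calculation arrives at a barrier that comes to 9.3 kcal/mol. The blind forecast of 10.0 kcal/mol for the barrier lies 0.7 kcal/mol over the calculated value. The barrier rests on a single initial conformer.

For the balance of the whole step, note a reaction energy of -54.0 kcal/mol between the separated, relaxed molecules of the two sides.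

Next, the bonds. GFN2-xTB yielded charges and Wiberg bond orders.

The two new bonds appear as C2-C1 with a bond order of 0.28 in the transition state and C4-O9 with a bond order of 0.19. Beside them stand C2-C4 with a bond order of 1.68, C1-N3 with a bond order of 2.10 and N3-O9 with a bond order of 1.36.

The product has C2-C1 of length 1.51 Å at the product end of the path and a C4-O9 distance of 1.44 Å in the path's last minimum.

Then the saddle point, which has C2-C1 at 2.14 Å at the saddle. The forecast of 2.22 Å for C2-C1 is 0.08 Å longer than the calculated value.

The carbon-oxygen contact in the same structure shows C4-O9 at 2.32 Å at the saddle. The guess of 2.40 Å for C4-O9 is 0.08 Å longer than the calculated value.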